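`F[C:6]([CH:8]=[C:2]=[O:7])=[O:5].C[C:10]#[CH:9]>>C[c:10]1[o:5][c:6](F)[cH:8][c:2](=[O:7])[cH:9]1`

`F[C:6]([CH:8]=[C:2]=[O:7])=[O:5].CO[C:10]#[CH:9]>>CO[c:10]1[o:5][c:6](F)[cH:8][c:2](=[O:7])[cH:9]1`

The pair shown is made of two reactions of a single class: from left to right as drawn, a [4+2] cycloaddition of an alpha-oxoketene with an alkyne to a 4H-pyran-4-one each time.

The single change between the two structures is the group on C10: a methyl group in the methyl member, a methoxy group in the methoxy member. The left-hand side of each reaction holds two molecules, the same ketene in both and an alkyne that carries the changed group. In the ketene, C2 carries O7 and is bonded to C8, and C8 is bonded to C6, which carries the fluorine and O5. In the alkyne, C9 carries a hydrogen and is triple-bonded to C10. The right-hand side holds one molecule with a six-membered ring. Two bonds form, O5-C10 and C2-C9, and they link the two molecules; the ring atoms in order are O5, C6, C8, C2, C9 and C10. No connection between atoms is gone. O5-C6 drops to a single bond, C8-C2 drops to a single bond, and C6-C8 rises to a double bond. C10-C9 is triple on the left-hand side and double on the right-hand side. The changed group sits directly on C10, an atom whose bonds change, on both sides: at one end of the alkyne on the left-hand side, and on the ring carbon bonded to O5 and C9 on the right-hand side.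

A difference of 1.0 kcal/mol or less is too close to call; above that, the lower reaction energy is the more negative or less positive one; both reaction energies are defined alike: the difference between the separate, relaxed molecules of the two sides, with the left-hand side subtracted; the structures of reactants and products were optimised once, in the gas phase, and both media use them; only the medium changes; the reaction energies stay electronic and at B3LYP-D3(BJ)/def2-SVP.

In the gas phase, -49.6 kcal/mol is computed as the reaction energy of the methyl member, -60.9 kcal/mol as that of the methoxy member; the two differ by 11.3 kcal/mol, with the methoxy member the lower.

In a conductor-like polarizable continuum model of acetonitrile the reaction energy of the methyl member is -48.7 kcal/mol and that of the methoxy member -60.3 kcal/mol; the methoxy member's reaction energy is the lower of the two, by 11.6 kcal/mol.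

Subtracting the methyl member's reaction energy from the methoxy member's gives the energy of a formal exchange: the methoxy member's reaction forwards, the methyl member's backwards.

The methyl member's reaction energy shifts by +0.9 kcal/mol between the gas phase and the conductor-like model of acetonitrile; the methoxy member's shifts by +0.6 kcal/mol; the difference reads -11.3 kcal/mol in the gas phase and -11.6 kcal/mol in the conductor-like model of acetonitrile and so changes by 0.3 kcal/mol.

In this class, where 333 pairs of 229 reactions are counted, the median sizes are 0.9 kcal/mol for the shift of a reaction energy and 0.4 kcal/mol for the change of a difference; in eight pairs out of ten the change stays at 1.1 kcal/mol or less; 217 pairs can be ranked in the gas phase, and in the conductor-like model of acetonitrile the ranking is unchanged in 196, reversed in 1 and lost, as too close, in 20; this pair was itself counted.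

Given a further pair from this class, estimate the difference in the conductor-like model of acetonitrile by the one in the gas phase; eight times out of ten the two lie within 1.1 kcal/mol; in 196 of the 217 ranked pairs the lower member stays the same; the 0.4 kcal/mol of a difference compares with 0.9 kcal/mol for a reaction energy on its own: at least double; what is measured is the change of medium, not the error of the continuum model.

This pair: a change of 0.3 kcal/mol in the difference, within the 1.1 kcal/mol that covers eight pairs in ten; in the gas phase as in the conductor-like model of acetonitrile, the lower reaction energy belongs to the methoxy member.

How often such an estimate holds was counted on some computed cases of the class; for further cases it may hold less often.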